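`CO[C:2](=O)[C@@:7]1(C)[CH:5]=[CH:9][C:8](Br)=[CH:1]1`

The reactant is a five-membered carbon ring in which C7 has four carbon neighbours: the ring atoms C5 and C1, a methyl group, and C2, the carbon of the ester group. C5 carries a hydrogen and is joined by a double bond to C9. The second ring double bond joins C8, which bears the bromine, to C1. The reaction as drawn is `CO[C:2](=O)[C@@:7]1(C)[CH:5]=[CH:9][C:8](Br)=[CH:1]1>>CO[C:2](=O)[C@@H:5]1[C:7](C)=[CH:1][C:8](Br)=[CH:9]1`. As drawn, from left to right, this step is a [1,5]-sigmatropic shift of an acyl group around a cyclopentadiene ring. C2-C5 forms and C2-C7 breaks, so the ester group moves to the ring neighbour of its old seat, and the methyl group stays on C7. Within the ring, C7-C1 rises to a double bond, C9-C8 rises to a double bond, C5-C9 drops to a single bond and C8-C1 drops to a single bond.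

The saddle point and the minima on both sides were optimised at B3LYP-D3(BJ)/def2-SVP, and each further level discussed here is a single point on those structures. How high is the saddle point above the reactant, what is the reaction energy, and how far does each number differ from level to level? Which level is right remains an open question in this discussion. The setting, unless another is named: electronic energy, B3LYP-D3(BJ)/def2-SVP, the gas phase, with a barrier measured from the reactant at its lowest located minimum. The optimised structures give a barrier of 28.2 kcal/mol in electronic energy above the reactant at its lowest located minimum at B3LYP-D3(BJ)/def2-SVP in the gas phase. For the step as a whole, the calculation finds a -4.4 kcal/mol reaction energy in electronic energy between the reactant and the product, each at its lowest located minimum at B3LYP-D3(BJ)/def2-SVP in the gas phase.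

Three of the further levels share one basis set. The first of these yields a barrier of 28.1 kcal/mol in electronic energy above the reactant at its lowest located minimum at B3LYP/6-31G(d)//B3LYP-D3(BJ)/def2-SVP in the gas phase. Beside it stands a -5.1 kcal/mol reaction energy in electronic energy between the reactant and the product, each at its lowest located minimum at B3LYP/6-31G(d)//B3LYP-D3(BJ)/def2-SVP in the gas phase. From B3LYP-D3(BJ)/def2-SVP to B3LYP/6-31G(d)//B3LYP-D3(BJ)/def2-SVP the barrier, counted from the reactant at its lowest located minimum, moves by 0.1 kcal/mol: the two values count as about the same; both barriers are in electronic energy in the gas phase. The second of the three gives the step a barrier of 28.5 kcal/mol in electronic energy above the reactant at its lowest located minimum at B3LYP-D3(BJ)/6-31G(d)//B3LYP-D3(BJ)/def2-SVP in the gas phase. Its companion value is a -4.3 kcal/mol reaction energy in electronic energy between the reactant and the product, each at its lowest located minimum at B3LYP-D3(BJ)/6-31G(d)//B3LYP-D3(BJ)/def2-SVP in the gas phase. From B3LYP-D3(BJ)/def2-SVP to B3LYP-D3(BJ)/6-31G(d)//B3LYP-D3(BJ)/def2-SVP the barrier, counted from the reactant at its lowest located minimum, moves by 0.3 kcal/mol: the two values count as about the same; both barriers are in electronic energy in the gas phase. The third assigns the saddle point a barrier of 28.9 kcal/mol in electronic energy above the reactant at its lowest located minimum at M06-2X/6-31G(d)//B3LYP-D3(BJ)/def2-SVP in the gas phase. The step then carries a -3.6 kcal/mol reaction energy in electronic energy between the reactant and the product, each at its lowest located minimum at M06-2X/6-31G(d)//B3LYP-D3(BJ)/def2-SVP in the gas phase. From B3LYP-D3(BJ)/def2-SVP to M06-2X/6-31G(d)//B3LYP-D3(BJ)/def2-SVP the barrier, counted from the reactant at its lowest located minimum, moves by 0.7 kcal/mol: the two values count as about the same; both barriers are in electronic energy in the gas phase.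

What remains are two levels that share a different basis set. One of them returns a barrier of 29.4 kcal/mol in electronic energy above the reactant at its lowest located minimum at M06-2X/def2-TZVP//B3LYP-D3(BJ)/def2-SVP in the gas phase. Paired with it is a -3.5 kcal/mol reaction energy in electronic energy between the reactant and the product, each at its lowest located minimum at M06-2X/def2-TZVP//B3LYP-D3(BJ)/def2-SVP in the gas phase. From B3LYP-D3(BJ)/def2-SVP to M06-2X/def2-TZVP//B3LYP-D3(BJ)/def2-SVP the barrier, counted from the reactant at its lowest located minimum, rises by 1.2 kcal/mol; both barriers are in electronic energy in the gas phase. The other closes the series with a barrier of 30.9 kcal/mol in electronic energy above the reactant at its lowest located minimum at ωB97M-V/def2-TZVP//B3LYP-D3(BJ)/def2-SVP in the gas phase. For the same pair of minima, the calculation has a -3.3 kcal/mol reaction energy in electronic energy between the reactant and the product, each at its lowest located minimum at ωB97M-V/def2-TZVP//B3LYP-D3(BJ)/def2-SVP in the gas phase. From B3LYP-D3(BJ)/def2-SVP to ωB97M-V/def2-TZVP//B3LYP-D3(BJ)/def2-SVP the barrier, counted from the reactant at its lowest located minimum, rises by 2.7 kcal/mol; both barriers are in electronic energy in the gas phase.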